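`O=[C:2]=[CH:8]F.CC(C)(C)OC[CH:1]=[O:4]>>CC(C)(C)OC[C@H:1]1[C@@H:8](F)[C:2](=O)[O:4]1`

`O=[C:2]=[CH:8]Br.CC(C)(C)OC[CH:1]=[O:4]>>CC(C)(C)OC[C@@H:1]1[C@H:8](Br)[C:2](=O)[O:4]1`

The two reactions shown share their class: either one, taken from left to right as drawn, is a [2+2] cycloaddition of a ketene with a carbonyl compound to a beta-lactone.

The single change between the two structures is the group on C8: a fluorine atom in the fluoro member, a bromine atom in the bromo member. The left-hand side of each reaction holds two molecules. One is the ketene, in which C8 carries this halogen and one hydrogen atom and is doubly bonded to C2, which in turn is doubly bonded to its oxygen atom. The other is the aldehyde common to both members, with its carbonyl carbon C1 doubly bonded to O4 and attached to a methylene group that bears a tert-butoxy group. The right-hand side of each reaction is one molecule, a beta-lactone with a four-membered ring. Its ring runs through C1, C8, C2 and O4. The new bonds in both members are C8-C1 and C2-O4. The double bonds C8-C2 and C1-O4 are gone: each drops to a single bond. The halogen sits directly on C8, an atom whose bonds change: on the ketene carbon on the left-hand side, and on the ring carbon between C1 and C2 on the right-hand side.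

Neither kind of energy has structures of its own: structures and harmonic frequencies are those of B3LYP-D3(BJ)/def2-SVP; only the kind of energy changes; level and medium stay B3LYP-D3(BJ)/def2-SVP and the gas phase; lower means more negative or less positive, and a lower member is named only where the two differ by more than 1.0 kcal/mol; for both members the reaction energy is taken between the separate, relaxed molecules of the two sides, right-hand side less left-hand side; in the free energies the temperature is 298.15 K and each molecule is an ideal gas at 1 atm; two molecules end as one in both reactions: translation and rotation are given up for vibration, a loss of entropy that the free energy counts and the electronic energy does not.

The fluoro member has a reaction energy of -46.6 kcal/mol in electronic energy, the bromo member one of -37.9 kcal/mol; the fluoro member's reaction energy is the lower of the two, by 8.7 kcal/mol.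

In free energy, -28.5 kcal/mol is computed as the reaction energy of the fluoro member, -20.2 kcal/mol as that of the bromo member, so that the fluoro member lies 8.3 kcal/mol lower.

The difference, the bromo member's reaction energy less the fluoro member's, is what a formal exchange would cost or give: the bromo member's reaction forwards together with the fluoro member's backwards.

On going from electronic energy to free energy the reaction energy of the fluoro member shifts by +18.1 kcal/mol, the one of the bromo member by +17.7 kcal/mol; that takes the difference from +8.7 kcal/mol to +8.3 kcal/mol: a change of 0.4 kcal/mol.

In this class, where 461 pairs of 357 reactions are counted, a reaction energy shifts by 18.1 kcal/mol in the median, a difference by 0.3 kcal/mol (sizes only); eight in ten differences change by 0.7 kcal/mol at most; for the 393 pairs that can be ranked in electronic energy, the ranking in free energy is the same in 378, reversed in none and too close to call in 15; this pair is part of that count.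

For one more pair from the class, the difference in electronic energy serves as the estimate in free energy, to within 0.7 kcal/mol eight times out of ten; in 378 of the 393 ranked pairs the lower member stays the same; single reaction energies are shifted at least twice as much, 18.1 kcal/mol against 0.3 kcal/mol in the median; the 0.7 kcal/mol reflects how the differences scatter, not how accurate the harmonic treatment is.

In this pair the difference changes by 0.4 kcal/mol, within the rule's 0.7 kcal/mol; the fluoro member stays the lower member, in electronic energy and in free energy.

How often such an estimate holds was counted on some computed cases of the class; for further cases it may hold less often.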